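Take the drawn step and read the groups around its reacting atoms: `CO[C:7](=[CH2:5])[O:2][CH2:6]/[CH:4]=[CH:8]/c1ccc(C#N)cc1>>CO[C:7]([CH2:5][C@@H:8](c1ccc(C#N)cc1)[CH:4]=[CH2:6])=[O:2]`. C7 carries a methoxy group and O2, and it is double-bonded to the methylene end C5. O2 is bonded to C6, C6 to C4, and C4 is double-bonded to C8. C8 bears a benzene ring with a cyano group in the para position.

What must change? C5-C8 forms and O2-C6 breaks. C7-O2 rises to a double bond, C6-C4 rises to a double bond, C5-C7 drops to a single bond and C4-C8 drops to a single bond. In the calculation the reacting atoms form a ring of six atoms at the saddle point, in a chair. As drawn, from left to right, this step is a Claisen-type [3,3]-sigmatropic rearrangement of an allyl vinyl or allyl aryl ether, sulfide or amine.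

What barrier would you expect from the structures alone? The forecaster reasoned that the second alkoxy group on C7 would make the vinyl end electron-rich and lower the barrier. It expected the para cyano group to cancel much of the help that the aryl ring on C8 could give. The forecaster concluded that the barrier should sit somewhat under that of a plain allyl vinyl ether. For the reaction energy, the forecaster reasoned that the new ester carbonyl and the new carbon-carbon single bond should make the step strongly downhill. It expected the trade of a conjugated styrene-type alkene for an isolated vinyl group to give part of that back.

Now to the numbers. From here on, energies are given in electronic energy at ωB97M-V/def2-TZVP//B3LYP-D3(BJ)/def2-SVP in the gas phase and a barrier is counted from the reactant at its lowest located minimum, unless something else is named. The calculation gives a barrier of 25.1 kcal/mol at ωB97M-V/def2-TZVP//B3LYP-D3(BJ)/def2-SVP in the gas phase, in electronic energy, above the reactant at its lowest located minimum. The blind forecast of 25.0 kcal/mol for the barrier in electronic energy above the reactant at its lowest located minimum at ωB97M-V/def2-TZVP//B3LYP-D3(BJ)/def2-SVP in the gas phase proved 0.1 kcal/mol too low, which counts as a hit.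

Is that the only way to quote this saddle point? Bring in the zero-point energy and the climb comes out as a barrier of 23.6 kcal/mol at ωB97M-V/def2-TZVP//B3LYP-D3(BJ)/def2-SVP in the gas phase, in electronic energy with zero-point energy, above the reactant at its lowest located minimum. Pass to enthalpy and you reach a barrier of 23.4 kcal/mol at ωB97M-V/def2-TZVP//B3LYP-D3(BJ)/def2-SVP in the gas phase, in enthalpy, above the reactant at its lowest located minimum. The free energy of activation is the difference in Gibbs free energy between the transition state and the reactant, the quantity that enters the rate of the step. The harmonic treatment yields a barrier of 24.6 kcal/mol at ωB97M-V/def2-TZVP//B3LYP-D3(BJ)/def2-SVP in the gas phase, in free energy (harmonic, 1 atm), above the reactant at its lowest located minimum. Treat the low modes differently and you have a barrier of 24.1 kcal/mol at ωB97M-V/def2-TZVP//B3LYP-D3(BJ)/def2-SVP in the gas phase, in free energy (low modes after Grimme, 1 atm), above the reactant at its lowest located minimum. The standard state comes next, with those low modes kept: you read a barrier of 24.1 kcal/mol at ωB97M-V/def2-TZVP//B3LYP-D3(BJ)/def2-SVP in the gas phase, in free energy (low modes after Grimme, 1 M), above the reactant at its lowest located minimum.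

From where is the barrier counted? A second starting point is the minimum at the reactant end of the path, and from there you find a barrier of 21.6 kcal/mol at ωB97M-V/def2-TZVP//B3LYP-D3(BJ)/def2-SVP in the gas phase, in electronic energy, above the minimum at the reactant end of the path.

Where does the step lead? The path has a -35.6 kcal/mol reaction energy at ωB97M-V/def2-TZVP//B3LYP-D3(BJ)/def2-SVP in the gas phase, in electronic energy, between the minima at the two ends of the path. It also has a -33.0 kcal/mol reaction energy at B3LYP-D3(BJ)/def2-SVP in the gas phase, in electronic energy, between the minima at the two ends of the path. The step shows a -33.3 kcal/mol reaction energy at ωB97M-V/def2-TZVP//B3LYP-D3(BJ)/def2-SVP in the gas phase, in electronic energy, between the reactant and the product, each at its lowest located minimum. The blind forecast of -21.0 kcal/mol for the reaction energy in electronic energy between the reactant and the product, each at its lowest located minimum at ωB97M-V/def2-TZVP//B3LYP-D3(BJ)/def2-SVP in the gas phase proved 12.3 kcal/mol too high.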